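Which bonds have to be made and broken here, named by their atom labels? You can read them off this reaction: `O=C(C(F)(F)F)[C:7]#[N+:9][S-:3].c1coc([CH:2]=[O:8])n1>>O=C(C(F)(F)F)[C:7]1=[N:9][S:3][C@@H:2](c2ncco2)[O:8]1`. The step drawn here, read from left to right, is a 1,3-dipolar cycloaddition of a nitrile sulfide to a carbonyl group.

Two bonds form: C7-O8 and S3-C2. What happens to the bonds already there? None is drawn as breaking outright. O8-C2 drops to a single bond from the double bond of the carbonyl group, and C7-N9 drops to a double bond from a triple bond.

Now look at the left side, where you have two molecules. The first is the nitrile sulfide, a chain of C7, N9 and S3, with a positive formal charge on N9 and a negative one on S3. What sits on C7? A trifluoroacetyl group, bonded through its carbonyl carbon. The second molecule is an aldehyde, a five-membered oxazole ring with a formyl group on the carbon between the ring oxygen and the ring nitrogen. In that formyl group, C2 is the carbon and O8 the oxygen, and C2 bears one hydrogen.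

And the right side? You have one molecule there, and it contains a new five-membered ring beside the oxazole ring. The atoms of the new ring run C7, N9, S3, C2, O8. N9 and S3 carry no formal charge in this product. C2 now bears four different partners: hydrogen, the oxazole ring, O8 and S3. It is a stereocentre, drawn as one configuration.

All energies are electronic energies in the gas phase; by reaction energy is meant the difference between the separate, relaxed molecules of the two sides; one set of geometries, optimised at B3LYP-D3(BJ)/def2-SVP, serves both levels. The reaction energy of this step is -25.9 kcal/mol at B3LYP/def2-SVP, -32.3 kcal/mol at B3LYP-D3(BJ)/def2-SVP; the shift is -6.4 kcal/mol. In this class, with 63 steps counted, the median shift is -7.3 kcal/mol and eight of ten fall between -9.4 kcal/mol and -5.6 kcal/mol; this step is among those counted and lies inside that span. As to a further step of the class, the reaction energy at B3LYP-D3(BJ)/def2-SVP is estimated as the one at B3LYP/def2-SVP less 7.3 kcal/mol, give or take 2.1 kcal/mol, that span's farthest reach from its median; what the margin covers is the shift's spread among the counted steps, not the error of either level. Worked on this step, -25.9 kcal/mol less 7.3 kcal/mol makes -33.2 kcal/mol; the calculation at B3LYP-D3(BJ)/def2-SVP has -32.3 kcal/mol, a gap of 0.9 kcal/mol, inside the margin. B3LYP-D3(BJ)/def2-SVP puts this step's reaction energy too high: on the same geometries ωB97M-V/def2-TZVP gives -43.5 kcal/mol.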